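I start from the drawing: `COc1ccc([C:9]([CH:8]=[CH2:2])=[CH2:3])cc1.N#C[C:6]#[C:5]C#N>>COc1ccc([C:9]2=[CH:8][CH2:2][C:6](C#N)=[C:5](C#N)[CH2:3]2)cc1`. C2 and C3 are methylene ends. C8, next to C2, carries one hydrogen. C9 sits between C8 and C3, and it bears the methoxyphenyl group. C5 and C6 are the two carbons of the triple bond, and each bears a cyano group. So C2 can reach C6, and C3 can reach C5. C2-C6 and C3-C5 form, and a ring of six carbons closes. C2-C8 and C9-C3 drop to a single bond, and C5-C6 drops from a triple to a double bond. C8-C9 rises to a double bond. That fixes the bonds.

The step drawn here, read from left to right, is a Diels-Alder reaction with an alkyne as the dienophile.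

Now the cost. The forecaster reasoned that the methoxyphenyl group would raise the occupied frontier orbital of the diene. It reasoned that the two cyano groups would lower the empty frontier orbital of the alkyne. That gap should be small, and the saddle point should then be easy to reach. The forecaster assumed that neither end carbon would obstruct the approach. Next comes the energy of the whole step. The forecaster reasoned that trading two pi bonds for two sigma bonds would release energy. It argued that lost conjugation at the aryl ring and the cyano groups would pay back a part of that release, but that premise is mistaken: the aryl ring and the cyano groups are each still conjugated with a double bond in the product.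

Now I need an energy. Unless something else is named, an energy here is an electronic energy at ωB97M-V/def2-TZVP on geometries from B3LYP-D3(BJ)/def2-SVP in the gas phase and a barrier is counted from the separated molecules. The saddle point comes with a 13.6 kcal/mol barrier above the separated molecules, in electronic energy at ωB97M-V/def2-TZVP//B3LYP-D3(BJ)/def2-SVP in the gas phase. The blind forecast of 12.0 kcal/mol for the barrier in electronic energy above the separated molecules at ωB97M-V/def2-TZVP//B3LYP-D3(BJ)/def2-SVP in the gas phase came out 1.6 kcal/mol too low, which counts as a hit.

I keep the geometries and change the level. The barrier in electronic energy above the separated molecules in the gas phase, always with the saddle point and the minima on both sides as optimised at B3LYP-D3(BJ)/def2-SVP, comes to 8.0 kcal/mol at B3LYP-D3(BJ)/def2-SVP, 12.6 kcal/mol at M06-2X/6-311+G(d,p), 7.2 kcal/mol at PBE0-D3(BJ)/def2-TZVP, 14.3 kcal/mol at ωB97X-D/def2-TZVP and 13.6 kcal/mol at ωB97M-V/def2-TZVP. I take the shifts one at a time. With B3LYP-D3(BJ)/def2-SVP as the reference, M06-2X/6-311+G(d,p)//B3LYP-D3(BJ)/def2-SVP gives a barrier, counted from the separated molecules, that is 4.6 kcal/mol higher, in electronic energy in the gas phase. On to the next one. With B3LYP-D3(BJ)/def2-SVP as the reference, ωB97X-D/def2-TZVP//B3LYP-D3(BJ)/def2-SVP gives a barrier, counted from the separated molecules, that is 6.3 kcal/mol higher, in electronic energy in the gas phase. One more remains. With B3LYP-D3(BJ)/def2-SVP as the reference, PBE0-D3(BJ)/def2-TZVP//B3LYP-D3(BJ)/def2-SVP moves the barrier, counted from the separated molecules, by no more than 0.8 kcal/mol, in electronic energy in the gas phase: the two values count as about the same.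

Last, I surround the molecules with a continuum. Going from the gas phase to a conductor-like polarizable continuum model of acetonitrile at B3LYP-D3(BJ)/def2-SVP, in electronic energy, lowers the barrier, counted from the separated molecules, by 2.9 kcal/mol, and going from the gas phase to the SMD (solvation model based on density) continuum model of acetonitrile at B3LYP-D3(BJ)/def2-SVP, in electronic energy, lowers the barrier, counted from the separated molecules, by 3.2 kcal/mol. I try the other continuum next. Going from the gas phase to a conductor-like polarizable continuum model of toluene at B3LYP-D3(BJ)/def2-SVP, in electronic energy, lowers the barrier, counted from the separated molecules, by 1.6 kcal/mol, and going from the gas phase to the SMD (solvation model based on density) continuum model of toluene at B3LYP-D3(BJ)/def2-SVP, in electronic energy, lowers the barrier, counted from the separated molecules, by 1.2 kcal/mol.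

Where does the step lead? The path ends with a -67.8 kcal/mol reaction energy between the minima at the two ends of the path, in electronic energy at ωB97M-V/def2-TZVP//B3LYP-D3(BJ)/def2-SVP in the gas phase. I also read a -63.5 kcal/mol reaction energy between the minima at the two ends of the path, in electronic energy at B3LYP-D3(BJ)/def2-SVP in the gas phase. I then have a -72.7 kcal/mol reaction energy between the separate, relaxed molecules of the two sides, in electronic energy at ωB97M-V/def2-TZVP//B3LYP-D3(BJ)/def2-SVP in the gas phase. The blind forecast of -56.0 kcal/mol for the reaction energy in electronic energy between the separate, relaxed molecules of the two sides at ωB97M-V/def2-TZVP//B3LYP-D3(BJ)/def2-SVP in the gas phase came out 16.7 kcal/mol too high.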